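`C/[CH:5]=[C:4](O)/[N:7]=[CH:6]/C`

Which groups sit on the reacting atoms? The chain of four atoms C5, C4, N7 and C6 carries a methyl group and one hydrogen on each end carbon, C5 and C6, and a hydroxyl group on C4. The step as drawn is `C/[CH:5]=[C:4](O)/[N:7]=[CH:6]/C>>C[CH:5]1[C:4](O)=[N:7][CH:6]1C`. A carbon-carbon bond forms, a carbon-nitrogen single bond becomes a double bond, a carbon-carbon double bond becomes a single bond and a carbon-nitrogen double bond becomes a single bond: this step and the other members of its class, steps that start from one molecule, taken from a public data set and computed anew, share this pattern of bonds. The sorting looks at the changing bonds and at which of them share an atom, at nothing beyond in the molecule; the members hold up to 10 non-hydrogen atoms.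

What is the reactant? It is a single open-chain molecule with two double bonds, C4-C5 and C6-N7, and the single bond C4-N7 between them.

Which bonds change? The two ends of the chain, C5 and C6, are joined as the new bond C6-C5 forms. C4-C5 drops to a single bond, C4-N7 rises to a double bond, and C6-N7 drops to a single bond. At the saddle point the reacting atoms form a ring of four atoms.

What is new in the product? The product is a four-membered ring. C5 and C6 each now bear a methyl group, a hydrogen and two ring bonds, C4 bears the hydroxyl group beside its double bond to N7, and N7 stands between C4 and C6.

The geometries come from B3LYP-D3(BJ)/def2-SVP; the barriers, electronic energies in the gas phase, count from the minimum at the reactant end of the path. Between B3LYP/def2-SVP and B3LYP-D3(BJ)/def2-SVP this step's barrier moves by -0.5 kcal/mol: from 33.9 kcal/mol to 33.4 kcal/mol. Among the 289 steps of its class computed alike the median move is -0.3 kcal/mol; between -0.8 kcal/mol and +0.1 kcal/mol lie eight of ten: this step lies inside that span. The class's median move is small, -0.3 kcal/mol, so it is the allowance that counts; the barrier at B3LYP-D3(BJ)/def2-SVP of a next step computed alike is estimated by its barrier at B3LYP/def2-SVP with the class's median added, give or take 0.5 kcal/mol: it held in eight of ten or more of these steps. This step's own barriers, 33.9 kcal/mol at B3LYP/def2-SVP and 33.4 kcal/mol at B3LYP-D3(BJ)/def2-SVP, differ by 0.5 kcal/mol; the sum with the median, 33.6 kcal/mol, is 0.2 kcal/mol off, within the allowance. This step is one of the 289 steps counted.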